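`C/[C:2](CC#N)=[S+:7]\[O-:6].FC(F)(F)[C:9]#[C:5]C(F)(F)F>>C[C@@:2]1(CC#N)[S:7][O:6][C:5](C(F)(F)F)=[C:9]1C(F)(F)F`

`C/[C:2](C1CC1)=[S+:7]\[O-:6].FC(F)(F)[C:9]#[C:5]C(F)(F)F>>C[C@@:2]1(C2CC2)[S:7][O:6][C:5](C(F)(F)F)=[C:9]1C(F)(F)F`

Read from left to right, both reactions drawn here are of one class: each is a 1,3-dipolar cycloaddition of a sulfine (a thiocarbonyl oxide) to an alkyne.

In both reactions the alkyne is the same molecule: C5 and C9 are joined by a triple bond, and each of them carries a trifluoromethyl group. The two sulfines also share their core. C2 is double-bonded to S7, S7 bears a formal positive charge, O6 is bonded to S7 and bears a formal negative charge, and a methyl group stands on C2. The chain C2, S7, O6 offers its two ends, C2 and O6, to the two alkyne carbons. Two bonds form, the same in both reactions: C2-C9 and O6-C5. As drawn, none breaks. C2-S7 drops to a single bond, and C9-C5 drops to a double bond. The one group that differs stands on C2, an atom that gains a bond. The cyanomethyl member carries there a methylene joined to a cyano group; the cyclopropyl member carries a three-membered carbon ring, attached through one of its ring carbons. Each product is a five-membered ring that runs through C2, S7, O6, C5 and C9, with the formal charges gone and a trifluoromethyl group still on each of C5 and C9. In it, C2 is a stereocentre bearing the methyl group, the varied group, S7 and C9.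

Every barrier below is an electronic energy in the gas phase; the energies at both levels rest on the geometries optimised at B3LYP-D3(BJ)/def2-SVP; at 1.0 kcal/mol or less a gap counts as too close to call; both members' barriers are counted from the separated molecules.

The cyanomethyl member's barrier stands at 17.7 kcal/mol and the cyclopropyl member's at 14.4 kcal/mol at M06-2X/def2-TZVP: the cyclopropyl member has the lower barrier, by 3.3 kcal/mol.

At ωB97M-V/def2-TZVP one finds a barrier of 16.9 kcal/mol for the cyanomethyl member and of 13.8 kcal/mol for the cyclopropyl member; the cyclopropyl member's is the lower by 3.1 kcal/mol.

The cyanomethyl member's barrier moves by -0.8 kcal/mol from M06-2X/def2-TZVP to ωB97M-V/def2-TZVP, the cyclopropyl member's by -0.6 kcal/mol; with its sign, as the cyclopropyl member's barrier less the cyanomethyl member's, the gap reads -3.3 kcal/mol and then -3.1 kcal/mol: a move of 0.2 kcal/mol.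

With 566 pairs of 461 reactions of this class counted, a single barrier moves by a median of 0.6 kcal/mol, the gap of a pair by a median of 0.2 kcal/mol, signs left aside; eight of ten gaps stay within 0.5 kcal/mol; the order that is called at M06-2X/def2-TZVP, in 259 pairs, stands at ωB97M-V/def2-TZVP in 251, is turned round in none and is too close to call in 8; the count takes in this pair too.

Turning to a further pair of the class, what the gap is at M06-2X/def2-TZVP serves as the estimate at ωB97M-V/def2-TZVP, and eight of ten stay within 0.5 kcal/mol of that; against a gap's 0.2 kcal/mol, a barrier's own median move is 0.6 kcal/mol: twice as much or more; these numbers leave aside how near either level comes to the truth.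

This pair's own move of the gap, 0.2 kcal/mol, lies within the 0.5 kcal/mol that covers eight cases of ten; the cyclopropyl member has the lower barrier at M06-2X/def2-TZVP and at ωB97M-V/def2-TZVP alike: the order holds.

How often such an estimate holds was counted on some computed cases of the class; for further cases it may hold less often.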